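Question: how high is the barrier of the rearrangement `CCC/[CH:6]=[CH:7]\[CH2:1][O:8][CH:2]=[CH2:5]>>CCC[C@H:6]([CH2:5][CH:2]=[O:8])[CH:7]=[CH2:1]`, and from where and by which method is it counted?

Start with the groups as drawn. In `CCC/[CH:6]=[CH:7]\[CH2:1][O:8][CH:2]=[CH2:5]` the oxygen O8 links an allylic methylene, C1, to a vinyl group made of C2 and its terminal methylene C5. C1 is joined to the alkene carbon C7, and C7 is doubly bonded to C6, which carries a propyl chain on the same side of the double bond as C1. C2 and C5 bear hydrogens only. C5-C6 forms and O8-C1 breaks. C2-O8 rises to a double bond, and C1-C7 rises to a double bond. C5-C2 drops to a single bond, and C7-C6 drops to a single bond. The product `CCC[C@H:6]([CH2:5][CH:2]=[O:8])[CH:7]=[CH2:1]` is an aldehyde with a terminal vinyl group on C6. At the transition state the reacting atoms form a ring of six atoms in a chair shape.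

The forecaster reasoned that a chair would be the usual arrangement for a shift of this kind. It reasoned that the cis propyl group would be pushed toward an axial-like place and that this would add some cost against an unsubstituted parent. The forecaster thought that any help from the alkyl group on C6 should be small, since C6 would be the carbon that gains a bond. It expected nothing on the vinyl side to speed or hinder the step. For the reaction energy, the forecaster argued that trading an alkene for a carbonyl group should release energy. It expected the change from a disubstituted alkene to a terminal one to trim that release.

Now the convention: energies are given in electronic energy at ωB97M-V/def2-TZVP//B3LYP-D3(BJ)/def2-SVP in the gas phase, unless something else is named, and a barrier is counted from the reactant at its lowest located minimum. For the reference value the calculation finds a barrier in electronic energy above the reactant at its lowest located minimum at ωB97M-V/def2-TZVP//B3LYP-D3(BJ)/def2-SVP in the gas phase that comes to 34.0 kcal/mol. On the height of the saddle point, the blind forecast of 31.0 kcal/mol for the barrier in electronic energy above the reactant at its lowest located minimum at ωB97M-V/def2-TZVP//B3LYP-D3(BJ)/def2-SVP in the gas phase was 3.0 kcal/mol too low. The blind forecast of -17.0 kcal/mol for the reaction energy in electronic energy between the separate, relaxed molecules of the two sides at ωB97M-V/def2-TZVP//B3LYP-D3(BJ)/def2-SVP in the gas phase was 0.5 kcal/mol too low, which counts as a hit.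

The starting point of the count comes next. The same saddle point also has a barrier in electronic energy above the minimum at the reactant end of the path at ωB97M-V/def2-TZVP//B3LYP-D3(BJ)/def2-SVP in the gas phase that comes to 32.2 kcal/mol.

Then the level of theory: with the saddle point and the minima on both sides kept as optimised at B3LYP-D3(BJ)/def2-SVP, the barrier in electronic energy above the reactant at its lowest located minimum in the gas phase comes to 29.0 kcal/mol at B3LYP-D3(BJ)/def2-SVP, 34.0 kcal/mol at M06-2X/6-311+G(d,p), 34.9 kcal/mol at M06-2X/def2-TZVP, 30.4 kcal/mol at PBE0-D3(BJ)/def2-TZVP and 34.0 kcal/mol at ωB97M-V/def2-TZVP. Against the geometry's own level, going from B3LYP-D3(BJ)/def2-SVP to PBE0-D3(BJ)/def2-TZVP//B3LYP-D3(BJ)/def2-SVP, in electronic energy in the gas phase, raises the barrier, counted from the reactant at its lowest located minimum, by 1.4 kcal/mol. Likewise, going from B3LYP-D3(BJ)/def2-SVP to M06-2X/6-311+G(d,p)//B3LYP-D3(BJ)/def2-SVP, in electronic energy in the gas phase, raises the barrier, counted from the reactant at its lowest located minimum, by 5.0 kcal/mol, and going from B3LYP-D3(BJ)/def2-SVP to M06-2X/def2-TZVP//B3LYP-D3(BJ)/def2-SVP, in electronic energy in the gas phase, raises the barrier, counted from the reactant at its lowest located minimum, by 5.9 kcal/mol.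

The medium remains. For toluene, going from the gas phase to a conductor-like polarizable continuum model of toluene at B3LYP-D3(BJ)/def2-SVP, in electronic energy, moves the barrier, counted from the reactant at its lowest located minimum, by 0.7 kcal/mol, which counts as about the same, and going from the gas phase to the SMD (solvation model based on density) continuum model of toluene at B3LYP-D3(BJ)/def2-SVP, in electronic energy, moves the barrier, counted from the reactant at its lowest located minimum, by 0.7 kcal/mol, which counts as about the same. For acetonitrile, going from the gas phase to a conductor-like polarizable continuum model of acetonitrile at B3LYP-D3(BJ)/def2-SVP, in electronic energy, lowers the barrier, counted from the reactant at its lowest located minimum, by 1.4 kcal/mol, and going from the gas phase to the SMD (solvation model based on density) continuum model of acetonitrile at B3LYP-D3(BJ)/def2-SVP, in electronic energy, lowers the barrier, counted from the reactant at its lowest located minimum, by 1.1 kcal/mol.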